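`COC(OC)/[CH:6]=[CH:5]/[O:4][CH2:7][C:3]#[CH:9]`

A carbon bearing two methoxy groups sits on C6 of the alkene, and O4 on the neighbouring alkene carbon C5 carries a propargyl group, in the step drawn as `COC(OC)/[CH:6]=[CH:5]/[O:4][CH2:7][C:3]#[CH:9]>>COC(OC)[C@@H:6]([CH:9]=[C:3]=[CH2:7])[CH:5]=[O:4]`. The step drawn here, read from left to right, is a propargyl Claisen-type [3,3]-sigmatropic rearrangement to an allene. The molecule on the left is an enol ether: C6 and C5 share a double bond drawn trans, each carries one hydrogen, and O4 links C5 to the methylene carbon C7. C7 is bonded to C3, which is joined by a triple bond to the terminal carbon C9, and C9 bears one hydrogen. The molecule on the right is an aldehyde: C5 bears a double bond to O4, and C6 is bonded to C5, to C9, to the carbon with the two methoxy groups and to one hydrogen. C9, C3 and C7 make up the allene, with C7 as its methylene end. C6-C9 is the new bond on the product side, and O4-C7 is gone. C5-O4 rises to a double bond, C7-C3 rises to a double bond, C6-C5 drops to a single bond and C3-C9 drops to a double bond. C6 is a stereocentre on the right, drawn with one configuration. The reacting atoms form a ring of six atoms at the transition state. Reaction energies are differences between the reactant and the product, each at its lowest located minimum; electronic energies in the gas phase are used throughout; the geometries come from B3LYP-D3(BJ)/def2-SVP and stay the same at both levels. At B3LYP/def2-SVP this step's reaction energy is -22.6 kcal/mol; at B3LYP-D3(BJ)/def2-SVP it is -25.3 kcal/mol: a shift of -2.7 kcal/mol. Within the class, over 197 counted steps, the median shift is -1.7 kcal/mol and eight of ten fall between -3.2 kcal/mol and -0.1 kcal/mol; this step is among those counted and lies inside that span. As to a further step of the class, take 1.7 kcal/mol off the value at B3LYP/def2-SVP, and the result estimates its reaction energy at B3LYP-D3(BJ)/def2-SVP, usually to within 1.6 kcal/mol, that span's farthest reach from its median; it is the shift's spread that the margin measures: how near either level comes to the true value is another matter. This step by the rule: -22.6 kcal/mol less 1.7 kcal/mol comes to -24.3 kcal/mol, against -25.3 kcal/mol at B3LYP-D3(BJ)/def2-SVP, a gap of 1.0 kcal/mol, inside the margin.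

How often such an estimate holds was counted on some computed cases of the class; for further cases it may hold less often.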